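`CC(=O)c1cs[c:2]([N:9]=[N+:8]=[N-:3])[n:6]1`

Student: What does it take to turn this azide into the fused ring, and how high does the energy go on the way?

Tutor: Let us start with the bonds. The bond to make is N6-N3, and the drawing has no bond that has to break: `CC(=O)c1cs[c:2]([N:9]=[N+:8]=[N-:3])[n:6]1>>CC(=O)c1cs[c:2]2[n:9][n:8][n:3][n:6]12`. As drawn, from left to right, this step is an azide-tetrazole ring closure.

Now read the starting molecule atom by atom. C2 belongs to a five-membered ring that also holds sulfur, and N6 is its neighbour in that ring. The acetyl group stands on the ring carbon next to N6. C2 also carries the azide group, a chain that runs from N9 through N8 to N3, with N3 at the free end. The atoms N3, N8, N9, C2 and N6 are therefore already linked in a row, so one new bond between the two ends of that row closes a ring. The product as drawn has a new five-membered ring, fused to the ring with sulfur. C2-N9, N8-N3 and C2-N6 also belong to the new ring, and each of them is a bond on both sides of the drawing.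

To follow the bonds with numbers, note that bond orders are Wiberg bond orders in the IAO basis. As drawn, N8 carries a formal positive charge and N3 a formal negative charge, and the product has no formal charges. For the energies, unless something else is named, an energy here is an electronic energy at B3LYP-D3(BJ)/def2-SVP in the gas phase, and a barrier is counted from the minimum at the reactant end of the path. Along the path the bonds change in one stage.

Take N6 and N3 and look at the distance between them: at 2% of the stretch of the path in which the bonds change the electronic energy at B3LYP-D3(BJ)/def2-SVP in the gas phase is 17.4 kcal/mol above the minimum at the reactant end of the path, with N6-N3 at 2.41 Å (bond order 0.11).

Where does the transition state lie? The transition state comes at 51% of the stretch of the path in which the bonds change.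

And how far has the bond change come at that point? Judged by how far the bond change has come at the transition state, 40% (under 40% early, over 60% late), the transition state is central; the per cent of the stretch says where it lies on the way, which is another measure.

How high is the barrier? The calculation gives a barrier in electronic energy above the minimum at the reactant end of the path at B3LYP-D3(BJ)/def2-SVP in the gas phase that comes to 25.0 kcal/mol. Beside it stands a barrier in electronic energy above the minimum at the reactant end of the path at ωB97M-V/def2-TZVP//B3LYP-D3(BJ)/def2-SVP in the gas phase that comes to 22.9 kcal/mol.

Where along the stretch does N6-N3 reach the middle of its change? N6-N3 reaches half of its change at 59% of the stretch of the path in which the bonds change.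

Now look at N6-N3 once more, on the other side of the saddle point: at 73% of the stretch of the path in which the bonds change the electronic energy at B3LYP-D3(BJ)/def2-SVP in the gas phase is 22.0 kcal/mol above the minimum at the reactant end of the path, with N6-N3 at 1.69 Å (bond order 0.80).

At 73% of that stretch the path is not yet at its end: the energy there lies 14.2 kcal/mol above the minimum at the product end of the path. The calculation finds a reaction energy of 7.8 kcal/mol in electronic energy between the minima at the two ends of the path at B3LYP-D3(BJ)/def2-SVP in the gas phase.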